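Read the drawing for what sits on the reacting atoms: `CCC(=O)[N-:7][N+:5](C)=[CH2:6].C[CH:8]=[CH2:3]>>CCC(=O)[N:7]1[N:5](C)[CH2:6][C@@H:8](C)[CH2:3]1`. On the left, N7 carries a propanoyl group and a negative formal charge. It is bonded to N5, which carries a methyl group and a positive formal charge. C6 is a methylene end, doubly bonded to N5. In the second molecule, C8 carries a methyl group and C3 is a plain methylene end. What has to change? C6-C8 forms and N7-C3 forms, and the drawn product is a five-membered ring of N7, N5, C6, C8 and C3. C6-N5 drops to a single bond, and C8-C3 drops to a single bond.

The step drawn here, read from left to right, is a 1,3-dipolar cycloaddition of an azomethine imine to an alkene.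

Where do the structures come from? The saddle point, which has the endo shape, and the minima on both sides were optimised at B3LYP-D3(BJ)/def2-SVP, and every other level here is a single point on those structures. How high is the barrier at the level of the optimisation? What does each other level give? How far does each stand from that starting value?

The setting, unless another is named: electronic energy, B3LYP-D3(BJ)/def2-SVP, the gas phase, with a barrier measured from the separated molecules. The optimised saddle point has a 9.0 kcal/mol barrier above the separated molecules, in electronic energy at B3LYP-D3(BJ)/def2-SVP in the gas phase. Now hold the functional and change the basis set. One alternative gives an 8.6 kcal/mol barrier above the separated molecules, in electronic energy at B3LYP-D3(BJ)/6-31G(d)//B3LYP-D3(BJ)/def2-SVP in the gas phase. A second gives a 12.4 kcal/mol barrier above the separated molecules, in electronic energy at B3LYP-D3(BJ)/def2-TZVP//B3LYP-D3(BJ)/def2-SVP in the gas phase. What of other functionals, each with its own basis set? One of them gives a 12.8 kcal/mol barrier above the separated molecules, in electronic energy at M06-2X/6-311+G(d,p)//B3LYP-D3(BJ)/def2-SVP in the gas phase. The other gives a 14.5 kcal/mol barrier above the separated molecules, in electronic energy at ωB97X-D/def2-TZVP//B3LYP-D3(BJ)/def2-SVP in the gas phase.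

A sceptic also asks about the far end of the step: where does the ring product lie against the two starting molecules? The level of the optimisation has a reaction energy that comes to -46.2 kcal/mol between the separate, relaxed molecules of the two sides, in electronic energy at B3LYP-D3(BJ)/def2-SVP in the gas phase. The two alternative basis sets bring a reaction energy that comes to -46.1 kcal/mol between the separate, relaxed molecules of the two sides, in electronic energy at B3LYP-D3(BJ)/6-31G(d)//B3LYP-D3(BJ)/def2-SVP in the gas phase and a reaction energy that comes to -38.3 kcal/mol between the separate, relaxed molecules of the two sides, in electronic energy at B3LYP-D3(BJ)/def2-TZVP//B3LYP-D3(BJ)/def2-SVP in the gas phase. The other functionals bring a reaction energy that comes to -47.7 kcal/mol between the separate, relaxed molecules of the two sides, in electronic energy at M06-2X/6-311+G(d,p)//B3LYP-D3(BJ)/def2-SVP in the gas phase and a reaction energy that comes to -47.6 kcal/mol between the separate, relaxed molecules of the two sides, in electronic energy at ωB97X-D/def2-TZVP//B3LYP-D3(BJ)/def2-SVP in the gas phase.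

That leaves the gaps in the barrier, taken one level at a time and in the same order. Begin with the basis sets. Going from B3LYP-D3(BJ)/def2-SVP to B3LYP-D3(BJ)/6-31G(d)//B3LYP-D3(BJ)/def2-SVP, in electronic energy in the gas phase, moves the barrier, counted from the separated molecules, by 0.4 kcal/mol: the two values count as about the same. Then, going from B3LYP-D3(BJ)/def2-SVP to B3LYP-D3(BJ)/def2-TZVP//B3LYP-D3(BJ)/def2-SVP, in electronic energy in the gas phase, raises the barrier, counted from the separated molecules, by 3.4 kcal/mol. Turning to the other functionals, going from B3LYP-D3(BJ)/def2-SVP to M06-2X/6-311+G(d,p)//B3LYP-D3(BJ)/def2-SVP, in electronic energy in the gas phase, raises the barrier, counted from the separated molecules, by 3.8 kcal/mol. Finally, going from B3LYP-D3(BJ)/def2-SVP to ωB97X-D/def2-TZVP//B3LYP-D3(BJ)/def2-SVP, in electronic energy in the gas phase, raises the barrier, counted from the separated molecules, by 5.5 kcal/mol.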